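In `C[C:1](=[O:5])[C:9](C(F)(F)F)=[C:8]=[O:3].[CH2:6]=[O:10]>>C[C:1]1=[C:9](C(F)(F)F)[C:8](=[O:3])[O:10][CH2:6][O:5]1`, a methyl group sits on C1 and a trifluoromethyl group on C9; C1 is bonded to the reacting atom O5, and C9 to the reacting atom C8.

The step drawn here, read from left to right, is a [4+2] cycloaddition of an alpha-oxoketene with a carbonyl compound to a 1,3-dioxin-4-one.

What are the two molecules on the left? The alpha-oxoketene is a ketone at C1, double-bonded to O5, joined by a single bond to a ketene unit in which C9 is double-bonded to C8 and C8 is double-bonded to O3. The carbonyl compound is formaldehyde, with C6 double-bonded to O10 and two hydrogens on C6.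

What stands on the right? One molecule stands there, a six-membered ring that runs C1, C9, C8, O10, C6, O5 and back to C1. C8 bears O3 by a double bond and O10 by a single bond, and C6 is a methylene between the ring oxygens O5 and O10.

Which bonds are new, and which are gone? Two bonds form: O5-C6 and C8-O10. No pair of atoms bonded on the left comes apart on the right. O5-C1 drops to a single bond, C9-C8 drops to a single bond, C6-O10 drops to a single bond, and C1-C9 rises to a double bond.

By reaction energy is meant the difference between the separate, relaxed molecules of the two sides; the comparison is of electronic energies in the gas phase; both levels are run on one set of geometries, from B3LYP-D3(BJ)/def2-SVP.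

For this step the calculation gives a reaction energy of -36.0 kcal/mol at B3LYP-D3(BJ)/def2-SVP and of -29.6 kcal/mol at B3LYP-D3(BJ)/def2-TZVP, a shift of +6.4 kcal/mol.

Within the class, over 473 counted steps, the shift has its median at +7.6 kcal/mol; +6.4 kcal/mol to +9.2 kcal/mol holds eight of ten; this step, one of those counted, lies at the lower end of that span.

With a further step of this class in hand, add 7.6 kcal/mol to its reaction energy at B3LYP-D3(BJ)/def2-SVP to estimate the one at B3LYP-D3(BJ)/def2-TZVP, usually to within 1.6 kcal/mol (how far the span above reaches from its median); the margin tells how well the one level can stand in for the other in this class, not how accurate either is.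

Applied to this step, the rule turns -36.0 kcal/mol into -28.4 kcal/mol (plus 7.6 kcal/mol), where B3LYP-D3(BJ)/def2-TZVP gives -29.6 kcal/mol; the difference, 1.2 kcal/mol, is inside the margin.

How often such an estimate holds was counted on some computed cases of the class; for further cases it may hold less often.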